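`O=[C:8]=[CH:6]Cl.COC(=O)[CH:2]=[O:5]`

Of the bonds C6-C2, C8-O5, C6-C8 and C2-O5, which are new and which drop to a single bond in `O=[C:8]=[CH:6]Cl.COC(=O)[CH:2]=[O:5]>>COC(=O)[C@@H:2]1[C@@H:6](Cl)[C:8](=O)[O:5]1`?

As drawn, from left to right, this step is a [2+2] cycloaddition of a ketene with a carbonyl compound to a beta-lactone.

C6-C2 forms and C8-O5 forms, and these are the two new bonds of the step. C6-C8 drops to a single bond, and C2-O5 drops to a single bond. One molecule on the left is chloroketene, `O=[C:8]=[CH:6]Cl`. In it C8 is the middle carbon, double-bonded to C6 and to an oxygen that has no label. C6 is the end carbon of the ketene and bears the chlorine and one hydrogen. The other molecule is methyl glyoxylate, `COC(=O)[CH:2]=[O:5]`. Its aldehyde carbon is C2, double-bonded to O5, and C2 bears one hydrogen and the methyl ester group. The new bond C6-C2 joins the end carbon of the ketene to the aldehyde carbon, and the new bond C8-O5 joins the middle carbon of the ketene to the aldehyde oxygen. The right side is one molecule, `COC(=O)[C@H:2]1[O:5][C:8](=O)[C@@H:6]1Cl`, with a four-membered ring. The ring runs from C2 to C6, on to C8, on to O5 and back to C2, and C8 is its carbonyl carbon. As drawn, C2 and C6 are stereocentres, C2 bearing the methyl ester group and C6 the chlorine. Neither molecule on the left is drawn with a stereocentre.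

The level is B3LYP-D3(BJ)/def2-SVP in the gas phase, for geometries and harmonic frequencies too; in this class two molecules become one; the two reaction energies told here are taken between the separate, relaxed molecules of the two sides, as the product side's energy less the reactant side's; free energies are for ideal gases at 298.15 K, each species at 1 atm. The correction of this step is +17.2 kcal/mol: its reaction energy is -39.8 kcal/mol in electronic energy and -22.6 kcal/mol in free energy. By itself the entropy term is +13.8 kcal/mol: of two molecules' translation and rotation only one molecule's is left in the product; the remaining +3.4 kcal/mol of the correction comes from zero-point energy and thermal enthalpy. Leaving the class aside and counting all 22,021 computed steps in which two molecules become one, none larger than 28 non-hydrogen atoms, the corrections have their median at +18.1 kcal/mol; +16.1 kcal/mol to +19.7 kcal/mol holds four in five; a step of an unknown class can go by this: add 18.1 kcal/mol to its electronic reaction energy, give or take 2.0 kcal/mol. That count is mostly of cycloadditions, though, and a whole class of any kind can lie outside its margin, often at about 15 kcal/mol. Narrowed to this class (383 counted steps) the median correction is +18.2 kcal/mol and four in five fall between +17.1 kcal/mol and +19.0 kcal/mol; this step lies inside that range. With the class known, add 18.2 kcal/mol to a further step's electronic reaction energy to get the one in free energy, with a margin of 1.1 kcal/mol, that range's farthest reach from its median; both margins are on the correction between the two kinds of energy, neither on the level's own error. The coarser rule, worked on this step, gives -21.7 kcal/mol where the calculation has -22.6 kcal/mol: 0.9 kcal/mol apart, inside the coarser rule's margin of 2.0 kcal/mol. With the class known, -39.8 kcal/mol plus 18.2 kcal/mol comes to -21.6 kcal/mol, which leaves 1.0 kcal/mol to the computed -22.6 kcal/mol, inside the class's margin of 1.1 kcal/mol; of the two the rule by the count of molecules lands nearer.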